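Student: In `C/[C:4](O[CH2:1][C:5]#N)=[N:8]\N>>C[C@:4]1([N:8](N)[C:5]#N)O[CH2:1]1`, which bonds have to be made and broken, and how far apart do the barriers of this step lie in two kinds of calculation?

Tutor: The bonds to be made are C1-C4 and N8-C5, the bond to be broken is C1-C5, and C4-N8 drops to a single bond. A class here gathers steps in which the same bonds change; in this step a carbon-carbon bond forms, a carbon-nitrogen bond forms, a carbon-carbon bond breaks and a carbon-nitrogen double bond becomes a single bond; its fellow members are steps that start from one molecule, from a public data set, recomputed here. For the class it counts which bonds change and which of them share an atom, nothing else in the molecule; no member has more than 10 non-hydrogen atoms.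

Now read the reactant from its drawing. It is an open-chain molecule without a ring. C4 carries a methyl group and an oxygen, and its double bond runs to N8, which bears an amino group. That oxygen leads on to C1, a methylene carbon, and C1 carries the cyano group through its carbon, C5. C1 and C5 are neighbours here, the oxygen stands between C1 and C4, and four bonds separate N8 from C5. At the saddle point the reacting atoms C1, C4, N8 and C5 form a ring of four atoms. The product holds a new three-membered ring made of C1, C4 and the oxygen; the methyl group and N8 sit on C4, and N8 now bears both the amino group and the cyano group.

Barriers from the minimum at the reactant end of the path, in electronic energy, in the gas phase, on geometries optimised at B3LYP-D3(BJ)/def2-SVP. Between B3LYP-D3(BJ)/def2-SVP and ωB97M-V/def2-TZVP this step's barrier moves by +5.8 kcal/mol: from 82.1 kcal/mol to 87.9 kcal/mol. The 101 steps of its class computed alike show -0.3 kcal/mol in the median for that change, eight of ten between -3.8 kcal/mol and +4.2 kcal/mol: this step lies over the upper end of that span. The class's median move is small, -0.3 kcal/mol, so it is the allowance that counts; what carries over to a next step computed alike is the barrier at B3LYP-D3(BJ)/def2-SVP plus the class's median, with an allowance of 4.5 kcal/mol, as an estimate of the barrier at ωB97M-V/def2-TZVP: eight of ten or more of the counted steps lay inside. With nothing added this step's barriers at B3LYP-D3(BJ)/def2-SVP and at ωB97M-V/def2-TZVP lie 5.8 kcal/mol apart; the sum with the median, 81.8 kcal/mol, is 6.1 kcal/mol off, outside the allowance; here the barrier at B3LYP-D3(BJ)/def2-SVP taken as it is lies nearer than the sum. This step is itself among the 101 steps counted.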